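A: Start with the atoms that react in `c1cncc(C[C:9](=[O:8])[CH2:6][SiH3:1])c1>>c1cncc(C[C:9]([O:8][SiH3:1])=[CH2:6])c1`. C6 carries the silyl group, O8 sits on C9 as the ketone oxygen, and C6 is joined to C9.

B: What has to change between the two sides?

A: Si1 moves from carbon to oxygen: Si1-O8 forms and Si1-C6 breaks. C6-C9 rises to a double bond, and C9-O8 drops to a single bond.

B: Is that reacting part drawn alike in every member?

A: Yes. In all five, the silyl group, C6, C9 and O8 are connected in this way, and C9 also bears a methylene carbon. The one place that varies is the group on that methylene.

B: Then sort the members by what stands there.

A: Two carry a pyridine ring: the 3-pyridyl member `O=C(C[SiH3])Cc1cccnc1` and the 4-pyridyl member `O=C(C[SiH3])Cc1ccncc1`. In the 4-pyridyl ring the nitrogen lies opposite the carbon of attachment, and in the 3-pyridyl ring one ring carbon separates the nitrogen from that carbon. Two others put a carbonyl carbon directly on the methylene: the dimethylcarbamoyl member `CN(C)C(=O)CC(=O)C[SiH3]`, with an amide nitrogen on that carbonyl, and the ethoxycarbonyl member `CCOC(=O)CC(=O)C[SiH3]`, with an ester oxygen there. The acetoxymethyl member `CC(=O)OCCC(=O)C[SiH3]` stands on its own, with a second methylene and an oxygen between the first methylene and its carbonyl.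

B: Is any of these groups bonded directly to Si1, C6 or O8?

A: None is. Each one is attached through the methylene on C9.

B: Two questions, then. How high is the barrier for each member, and which other quantity changes from member to member along with it?

A: Barriers come first. Energies are given in electronic energy at ωB97M-V/def2-TZVP//B3LYP-D3(BJ)/def2-SVP in the gas phase, unless something else is named, and a barrier is counted from the reactant at its lowest located minimum. The lowest barrier in electronic energy above the reactant at its lowest located minimum at ωB97M-V/def2-TZVP//B3LYP-D3(BJ)/def2-SVP in the gas phase in the series is 27.7 kcal/mol, for the acetoxymethyl member.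

B: Now put a ring member beside a carbonyl member.

A: The barrier in electronic energy above the reactant at its lowest located minimum at ωB97M-V/def2-TZVP//B3LYP-D3(BJ)/def2-SVP in the gas phase for the 3-pyridyl member, 29.4 kcal/mol, and that for the dimethylcarbamoyl member, 30.3 kcal/mol, are about the same.

B: That leaves the ester group and the other pyridine ring.

A: The ethoxycarbonyl group comes with a barrier of 29.1 kcal/mol in electronic energy above the reactant at its lowest located minimum at ωB97M-V/def2-TZVP//B3LYP-D3(BJ)/def2-SVP in the gas phase for the ethoxycarbonyl member. For the remaining ring, the calculation finds a barrier of 29.6 kcal/mol in electronic energy above the reactant at its lowest located minimum at ωB97M-V/def2-TZVP//B3LYP-D3(BJ)/def2-SVP in the gas phase for the 4-pyridyl member. All five together span a range of 2.6 kcal/mol between the lowest and the highest value of the barrier in electronic energy above the reactant at its lowest located minimum at ωB97M-V/def2-TZVP//B3LYP-D3(BJ)/def2-SVP in the gas phase in the series.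

B: One quantity at a time. What does each step release or cost overall?

A: Take the members in the same groups. The 3-pyridyl step comes out with a reaction energy of -7.0 kcal/mol in electronic energy between the separate, relaxed molecules of the two sides at ωB97M-V/def2-TZVP//B3LYP-D3(BJ)/def2-SVP in the gas phase for the 3-pyridyl member. Its ring isomer shows a reaction energy of -7.1 kcal/mol in electronic energy between the separate, relaxed molecules of the two sides at ωB97M-V/def2-TZVP//B3LYP-D3(BJ)/def2-SVP in the gas phase for the 4-pyridyl member. Among the carbonyl groups, the amide has a reaction energy of -6.0 kcal/mol in electronic energy between the separate, relaxed molecules of the two sides at ωB97M-V/def2-TZVP//B3LYP-D3(BJ)/def2-SVP in the gas phase for the dimethylcarbamoyl member. The ester has a reaction energy of -7.7 kcal/mol in electronic energy between the separate, relaxed molecules of the two sides at ωB97M-V/def2-TZVP//B3LYP-D3(BJ)/def2-SVP in the gas phase for the ethoxycarbonyl member. The remaining group carries a reaction energy of -7.3 kcal/mol in electronic energy between the separate, relaxed molecules of the two sides at ωB97M-V/def2-TZVP//B3LYP-D3(BJ)/def2-SVP in the gas phase for the acetoxymethyl member.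

B: Next, the saddle point itself. Where along the path does it stand, and how far have the bonds to silicon come there?

A: Bond orders are Wiberg bond orders in the IAO basis and charges are IAO charges, at B3LYP-D3(BJ)/def2-SVP. The transition state is central in all five members. For the acetoxymethyl group, the two forming and breaking bonds have made 54% of their change in bond order on average at the transition state of the acetoxymethyl member. For the amide, the two forming and breaking bonds have made 55% of their change in bond order on average at the transition state of the dimethylcarbamoyl member.

B: How evenly do those two bonds change?

A: The acetoxymethyl member has a synchronicity of 0.99 at the transition state of the acetoxymethyl member. Over in the ester, the calculation has a synchronicity of 1.00 at the transition state of the ethoxycarbonyl member.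

B: And the oxygen that receives the silicon? Compare the ester and the amide again.

A: The optimised saddle point of the ester has O8 with a charge of -0.50 e at the transition state of the ethoxycarbonyl member. The amide has O8 with a charge of -0.51 e at the transition state of the dimethylcarbamoyl member.

B: Last quantity: how long is the breaking bond at the saddle point in the acetoxymethyl and the dimethylcarbamoyl members?

A: The computed structures have Si1-C6 at 2.25 Å at the transition state of the acetoxymethyl member and Si1-C6 at 2.25 Å at the transition state of the dimethylcarbamoyl member.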